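Read the groups at the reacting atoms straight off the drawing: `Clc1cccc([C:10]([CH:6]=[C:5]=[O:7])=[O:1])c1.C[C:9]#[C:8]C>>C[c:9]1[o:1][c:10](-c2cccc(Cl)c2)[cH:6][c:5](=[O:7])[c:8]1C`. As drawn, from left to right, this step is a [4+2] cycloaddition of an alpha-oxoketene with an alkyne to a 4H-pyran-4-one.

The alpha-oxoketene `[O:7]=[C:5]=[CH:6][C:10](=[O:1])c1cccc(Cl)c1` carries a ketone and a ketene on neighbouring carbons. C10 is the ketone carbon: it holds O1 by a double bond, and it also bears a phenyl ring with a chlorine in the meta position, and C6. C6 bears one hydrogen and is double-bonded to C5, and C5 is double-bonded to O7. C6, C5 and O7 are the ketene unit. O1, C10, C6 and C5 make up a stretch of four atoms, and its two ends, O1 and C5, are the atoms that take up the alkyne. The alkyne `C[C:9]#[C:8]C` is symmetrical: C9 and C8 are joined by a triple bond, and each carries one methyl group. The two ends of the alkyne bear the same group, so both ways of joining it give one and the same product.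

Two bonds form. O1-C9 joins the ketone oxygen to one alkyne carbon, and C5-C8 joins the middle carbon of the ketene to the other. In the same step, O1-C10 drops to a single bond, C6-C5 drops to a single bond, and C10-C6 rises to a double bond. The triple bond C9-C8 ends up as a double bond. The product `C[c:9]1[o:1][c:10](-c2cccc(Cl)c2)[cH:6][c:5](=[O:7])[c:8]1C` has a new six-membered ring with one oxygen in it. O1 now links C10 and C9, C5 is a ring carbonyl carbon holding O7, and C8 and C9 each bear a methyl group.

On geometries from B3LYP-D3(BJ)/def2-SVP throughout: electronic energies in the gas phase, with barriers from the separated molecules. Between B3LYP-D3(BJ)/def2-SVP and ωB97M-V/def2-TZVP this step's barrier moves by +7.5 kcal/mol: from 13.1 kcal/mol to 20.6 kcal/mol. The class's own record, 47 steps computed alike: a median move of +7.3 kcal/mol, eight of ten from +6.1 kcal/mol to +8.3 kcal/mol: this step lies inside that span. For a next step of this class computed alike: add the class's median to the barrier at B3LYP-D3(BJ)/def2-SVP and allow for 1.2 kcal/mol: so near the sum came to the barrier at ωB97M-V/def2-TZVP in eight of ten or more of these steps. Held against this step: the sum, 20.4 kcal/mol, lies 0.2 kcal/mol from the barrier at ωB97M-V/def2-TZVP, 20.6 kcal/mol: inside the allowance.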